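Start by reading the groups off the drawing: in `C[C@@:2]1(Oc2ccccc2)[CH:9]=[CH:5][CH2:3]1>>C/[C:2](Oc1ccccc1)=[CH:9]\[CH:5]=[CH2:3]`, the ring carbon C2 carries a methyl group and a phenoxy group. As drawn, from left to right, this step is an electrocyclic ring opening of a cyclobutene.

What does the rest of the reactant look like? You have a ring of four carbons with one double bond in it. Going round from C2, you meet C9, then C5, then C3, and C3 closes the ring back onto C2. C9 and C5 are the two carbons of the double bond, each with one hydrogen. C3 is a methylene carbon with two hydrogens. C2 has no hydrogen at all: its four bonds go to the methyl carbon, the phenoxy oxygen, C9 and C3, and the drawing makes it a stereocentre. The phenoxy group is joined to C2 through its oxygen, and its benzene ring stands unchanged on both sides of the arrow.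

Which bonds change? One ring bond breaks: C2-C3 breaks, the single bond between the carbon with the two groups and the methylene carbon. C2-C9 rises to a double bond. C5-C3 rises to a double bond. C9-C5 drops to a single bond.

And what is new in the product? You now have an open chain with two double bonds. C2 bears the methyl group, the phenoxy group and a double bond to C9, and C3 is a methylene end. In the drawing, the methyl group and C5 stand on the same side of the C2-C9 double bond, with the phenoxy group across from C5.

Both barriers count from the reactant at its lowest located minimum, at B3LYP-D3(BJ)/def2-SVP in the gas phase, with geometries and harmonic frequencies of that level; in this class one molecule passes through the saddle point. Zero-point energy is what a molecule's vibrations keep at absolute zero; a barrier takes in its change from starting point to saddle point. 28.0 kcal/mol in electronic energy, 26.4 kcal/mol with zero-point energy: a correction of -1.6 kcal/mol. Over 208 counted reactions of the class: a median of -1.8 kcal/mol, -2.1 kcal/mol to -1.6 kcal/mol for four in five. Among these reactions a correction of -1.8 kcal/mol brought the electronic barrier to the one with zero-point energy, within a margin of 0.3 kcal/mol, in at least four cases in five. 28.0 kcal/mol less 1.8 kcal/mol leaves 26.2 kcal/mol; computed: 26.4 kcal/mol; the gap, 0.2 kcal/mol, lies inside the margin.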